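What does this ether do when it rearranges, and how do the chair and boat paths compare?

Let us start with the drawing, before any number. The starting molecule is `COC(=O)O[c:7]1[cH:6][cH:5][c:13]([O:4][CH2:10]/[CH:1]=[CH:12]/C)[cH:8][cH:2]1`. O4 sits on the ring carbon C13 and links it to the methylene carbon C10. From C10 the chain runs on to C1, and C1 is double-bonded to C12, which carries a methyl group. C5 is a ring carbon next to C13 and bears one hydrogen. On the opposite side of the ring, C7 carries the carbonate group, across from C13.

Now the change itself, written out in full: `COC(=O)O[c:7]1[cH:6][cH:5][c:13]([O:4][CH2:10]/[CH:1]=[CH:12]/C)[cH:8][cH:2]1>>COC(=O)O[C:7]1=[CH:6][C@@H:5]([C@H:12](C)[CH:1]=[CH2:10])[C:13](=[O:4])[CH:8]=[CH:2]1`. The new bond C5-C12 forms and O4-C10 breaks. C13-O4 rises to a double bond, C10-C1 rises to a double bond, and C1-C12 drops to a single bond. Both paths change these same bonds. They go by two names, chair and boat, for the shape of the ring that the six atoms O4, C10, C1, C12, C5 and C13 form at the transition state. The chair path ends at `[CH2:10]=[CH:1][C@@H:12](C)[C@@H:5]1[CH:6]=[C:7](OC(=O)OC)[CH:2]=[CH:8][C:13]1=[O:4]` and the boat path at `[CH2:10]=[CH:1][C@@H:12](C)[C@H:5]1[CH:6]=[C:7](OC(=O)OC)C=C[C:13]1=[O:4]`, and as drawn these two products differ in the configuration at C5.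

Here a blind forecast has its place. The forecaster reasoned that the methyl group on C12 would point away from the ring in the chair and be forced over the ring in the boat. It reasoned that the carbonate group on C7 should be too remote to tell the two shapes apart. The forecaster argued that the flat and rigid ring should reduce the eclipsing in the boat somewhat. The forecaster expected that the chair would have the lower barrier and that the boat would lie above it by a gap moderated by the rigid ring and enlarged slightly by the methyl group.

Energies are given in electronic energy at ωB97M-V/def2-TZVP//B3LYP-D3(BJ)/def2-SVP in the gas phase, unless something else is named, and a barrier is counted from the reactant at its lowest located minimum. Now to the order of the two paths: the blind forecast that the chair path would have the lower barrier holds: the barrier in electronic energy above the reactant at its lowest located minimum at ωB97M-V/def2-TZVP//B3LYP-D3(BJ)/def2-SVP in the gas phase on the chair path, 38.7 kcal/mol, is lower than that on the boat path, 42.2 kcal/mol. The blind forecast of 4.0 kcal/mol for the gap by which the chair path would lie below the other, both barriers taken in electronic energy above the reactant at its lowest located minimum at ωB97M-V/def2-TZVP//B3LYP-D3(BJ)/def2-SVP in the gas phase, came out 0.5 kcal/mol too large, which counts as a hit. The chair path is favoured over the boat path, of the paths computed, and the barrier in electronic energy above the reactant at its lowest located minimum at ωB97M-V/def2-TZVP//B3LYP-D3(BJ)/def2-SVP in the gas phase of the boat path lies 3.5 kcal/mol above that of the chair path. The barrier in electronic energy above the reactant at its lowest located minimum at B3LYP-D3(BJ)/def2-SVP in the gas phase on the chair path, 32.0 kcal/mol, is lower than that on the boat path, 34.4 kcal/mol. Beyond the saddle points lie the products. The reaction energy in electronic energy between the separate, relaxed molecules of the two sides at ωB97M-V/def2-TZVP//B3LYP-D3(BJ)/def2-SVP in the gas phase on the chair path, 11.2 kcal/mol, and that on the boat path, 10.3 kcal/mol, are about the same.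

What sets the two transition states apart? Look at the new bond at the two saddle points: C5-C12 at the chair transition state, 2.23 Å, is shorter than that bond at the boat transition state, 2.29 Å. Then comes the bond that breaks: O4-C10 at the boat transition state, 2.36 Å, is longer than that bond at the chair transition state, 2.24 Å. Distances are one measure, and the change in bond order is another. The bond orders are of Wiberg's kind, in the IAO basis, at B3LYP-D3(BJ)/def2-SVP. For the new bond, the share of its change in bond order that C5-C12 has made at the chair transition state, 39%, and that at the boat transition state, 36%, are about the same. For the bond that breaks, the share of its change in bond order that O4-C10 has made at the boat transition state, 83%, is larger than that at the chair transition state, 75%.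

Now compare the two bonds inside each structure. At the chair transition state, O4-C10 is further along than C5-C12, and O4-C10 is further along than C5-C12 at the boat transition state. The place of each saddle point along its path comes next. The transition state is central in both paths.

And does the barrier go along with the O4-C10 distance at the transition state?

In this pair the lower barrier in electronic energy above the reactant at its lowest located minimum at ωB97M-V/def2-TZVP//B3LYP-D3(BJ)/def2-SVP in the gas phase goes with the shorter O4-C10 distance at the transition state.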